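Which bonds change in `C[Si](C)(C)C/C=[C:4]1/[CH2:5][C:1](=O)[O:3]1>>C[Si](C)(C)CC=[C:4]=[CH2:5].O=[C:1]=[O:3]`, and how high is the barrier of this step? As drawn, from left to right, this step is a loss of carbon dioxide from a 4-alkylidene beta-lactone to an allene.

C1 carries a carbonyl oxygen and is bonded to the ring oxygen O3 and to C5. C5 is a ring methylene with two hydrogens, set between C1 and C4. C4 is bonded to O3 and to C5, and outside the ring it carries a double bond to an alkene carbon with one hydrogen. That alkene carbon bears a methylene group, and this methylene bears the trimethylsilyl group, so two carbons lie between the silicon and C4.

The lactone ring has four members: three carbons and one oxygen. Its four bonds are C1-O3, O3-C4, C5-C4 and C5-C1, and the step changes each of them. C5-C1 breaks, and O3-C4 breaks. The ring thereby comes apart into two fragments: C4 and C5 stay with the silyl side chain, while C1 and O3 stay with the carbonyl oxygen. C5-C4 rises to a double bond, and C1-O3 rises to a double bond. Every hydrogen stays on its carbon, and the side chain keeps all its bonds. In the allene, C4 now bears two double bonds and no oxygen, and C5 is a terminal methylene. In carbon dioxide, C1 now bears two double bonds to oxygen, one of them to O3.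

On geometries from B3LYP-D3(BJ)/def2-SVP throughout: electronic energies in the gas phase, with barriers from the reactant at its lowest located minimum. -0.9 kcal/mol: by so much this step's barrier moves from M06-2X/def2-TZVP, 48.4 kcal/mol, to ωB97M-V/def2-TZVP, 47.5 kcal/mol. Over 39 steps of the class, computed alike, that change has a median of -1.1 kcal/mol; its middle eight tenths run from -1.4 kcal/mol to -0.8 kcal/mol: this step lies inside that span. Add the class's median to a barrier at M06-2X/def2-TZVP: in eight of ten or more of these steps the sum lay within 0.3 kcal/mol of the barrier at ωB97M-V/def2-TZVP; on a next step of the class allow for as much. For this step the sum is 47.3 kcal/mol and the barrier at ωB97M-V/def2-TZVP 47.5 kcal/mol: 0.2 kcal/mol apart, within the allowance; with nothing added the two barriers lie 0.9 kcal/mol apart; this step is one of the 39 steps counted.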